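Here is the step I have to read. `O=Cc1c[nH]c(-c2nc([CH:2]=[O:6])c[nH]2)n1.[IrH+:1]<-1<-2<-3<-45(<-[cH-]6[cH]1[cH]2[cH]3[cH]46)<-[NH2:7]CC[N:4]5S(=O)(=O)c1ccc(cc1)C>>O=Cc1c[nH]c(-c2nc([CH2:2][OH:6])c[nH]2)n1.[Ir+:1]<-1<-2<-3<-45(<-[cH]6[cH]4[cH]3[cH-]2[cH]16)[NH:7]CC[N:4]5S(c1ccc(cc1)C)(=O)=O`. I begin at the unlabelled aldehyde at the end of the drawing. It sits on an imidazole ring. That ring is joined to a second imidazole ring, and the second ring carries the aldehyde of C2 and O6. The neural network potential OrbMol v2 yielded the energies and coordinates. I cross to the other molecule and enter at its tolyl group. A sulfonyl group joins that group to N4. A carbon chain leads from N4 to N7, which carries H7. Both nitrogens are bonded to the metal, and H1 sits on it as well. I have reached Ir1. At the start Ir1 bears cyclopentadienyl and a tosylated ethylenediamine. By the drawing, C2-H1 and O6-H7 form while Ir1-H1 and N7-H7 break. What happens here is the reduction of a carbonyl group by an iridium hydride and the amine bound beside it.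

I put my questions to the drawing. What is the total charge? The whole is neutral, as the charges drawn on the metal and on its ring cancel. Do the drawn molecules stay apart? The two molecules lie together as a single complex at the start and at the end. Which way does the ring on C2 lie? The aromatic ring on C2 points away from the ring ligand of Ir1, and the opposite arrangement was not computed. What are H1 and H7 doing at the transition state? The hydride still bridges metal and carbon at the saddle point, nearer to carbon, while the proton is on the move.

Now I follow the atoms. I take H1 first. Ir1-H1 passes from 1.58 Å at the start to 1.92 Å at the transition state. C2-H1 is 1.22 Å in the transition structure and 1.10 Å at the end. The angle Ir1-H1-C2 measures 152° at the saddle. I turn to H7. At the start N7-H7 is 1.02 Å, at the saddle point 1.18 Å. The angle N7-H7-O6 is 167° in the transition state. No length is given for O6-H7 at the saddle point, where the method is less sure. O6-H7 is 0.97 Å at the end. I look at the carbonyl group. O6-C2 is 1.22 Å at the start, 1.33 Å in the transition state and 1.41 Å at the end. I finish the shape at the metal. Ir1-N7 moves from 2.14 Å at the start to 2.09 Å at the saddle point and to 1.94 Å at the end. At the transition state Ir1-N4 is 2.04 Å; it is 2.09 Å at the start and 2.02 Å at the end.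

I turn to the energies. OrbMol v2 imitates ωB97M-V/def2-TZVPD; a small network taught at this level on similar steps corrected the electronic energies. Zero-point energy is not part of the electronic energies, and a hydrogen moves in this step. Gas-phase electronic energy is meant, measured from the starting minimum. I find a barrier of 25.0 kcal/mol. The barrier counts from a single arrangement and conformer of the partners, and a lower one is not ruled out. The end lies 4.1 kcal/mol above the start.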